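Let us put both partners on the board and read them as drawn. One is `C[C-:4]=[NH2+:5]`: C4 carries a methyl group and a formal negative charge, and it is drawn with a double bond to N5, which holds two hydrogens and the formal positive charge. The other is `C=CC(N)N=[CH2:2]`: C2 is a terminal methylene carbon, doubly bonded to a nitrogen, and H2 is one of its two hydrogens. That nitrogen is attached to a carbon bearing an amino group and a vinyl group, so these groups are two atoms away from C2.

Now the product, `C=CC(N)/N=[CH:2]/[CH:4](C)[NH2:5]`. C4 has four single bonds there: to its methyl group, to N5, to the former H2 and to C2. C2 keeps its double bond to nitrogen and keeps one hydrogen. Reading one side against the other, C4-H2 forms, C4-C2 forms, and C2-H2 breaks. C4 is placed between C2 and H2, and these three atoms make up the ring at the transition state, with N5 outside it.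

What is open? How do the hydrogen transfer and the new carbon-carbon bond relate in time along the path? Where on the path does the transition state lie? How high is the climb?

Two conventions for everything that comes: bond orders are Wiberg bond orders in the IAO basis, and energies are given in electronic energy at B3LYP-D3(BJ)/def2-SVP in the gas phase, unless something else is named, and a barrier is counted from the complex of the two partners.

We walk from the reactant end. The thing to look at is where H2 stands between its two carbons, and how wide the gap between C2 and C4 is. In the calculation, 25% into the stretch of the path in which the bonds change, the electronic energy at B3LYP-D3(BJ)/def2-SVP in the gas phase stands at 10.8 kcal/mol above the complex of the two partners; C4-H2 is 1.72 Å long (bond order 0.12), C4-C2 is 2.62 Å long (0.08), C2-H2 is 1.11 Å long (0.81).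

Next we ask for the top of the profile. On its position, the transition state lies at 48% of the stretch of the path in which the bonds change. The saddle point itself corresponds to a barrier of 24.7 kcal/mol in electronic energy above the complex of the two partners at B3LYP-D3(BJ)/def2-SVP in the gas phase. On the same geometries, a second functional yields a barrier of 31.0 kcal/mol in electronic energy above the complex of the two partners at ωB97M-V/def2-TZVP//B3LYP-D3(BJ)/def2-SVP in the gas phase.

Now the question of sequence, taking the carbon-carbon bond against the new bond to hydrogen. As computed, along the path C4-H2 changes before C4-C2. And against the old bond to hydrogen, along the path C2-H2 changes before C4-C2.

What remains is the product end of the stretch. There we look again at the three atoms of the ring: where is H2 now, and what separates C2 from C4? The computed path ends like this: 99% into the stretch of the path in which the bonds change, the electronic energy at B3LYP-D3(BJ)/def2-SVP in the gas phase stands at 24.1 kcal/mol below the complex of the two partners; C4-H2 is 1.11 Å long (bond order 0.94), C4-C2 is 1.92 Å long (0.79), C2-H2 is 2.44 Å long (0.00).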